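A methylsulfonyl group and the methylene of an ether tether stand on the two atoms of one double bond in the reaction as drawn, `CS(=O)(=O)/[CH:2]=[CH:7]/COC/[CH:4]=[CH:8]/[CH:5]=[CH2:6]>>CS(=O)(=O)[C@H:2]1[CH2:6][CH:5]=[CH:8][C@@H:4]2COC[C@@H:7]21`. As drawn, from left to right, this step is an intramolecular Diels-Alder reaction. The reactant is a single open chain with an unsaturated section at each end of the tether. At one end stands the alkene C2-C7: C2 bears the sulfur of the methylsulfonyl group and one hydrogen, and C7 bears one hydrogen and a methylene of the tether. At the other end stands the diene, which runs from C4 through C8 and C5 to C6. C4 bears one hydrogen and the other methylene of the tether, C8 and C5 bear one hydrogen each, and C6 is a bare methylene end. The tether is three atoms long, methylene, ether oxygen, methylene, and links C7 to C4. C2-C7 and C8-C4 are both drawn trans. C6-C2 forms and C4-C7 forms, two new bonds between the ends of the diene and the alkene. C5-C8 rises to a double bond, and C6-C5, C8-C4 and C2-C7 each drop to a single bond. The product `CS(=O)(=O)[C@H:2]1[CH2:6][CH:5]=[CH:8][C@@H:4]2COC[C@@H:7]21` holds two new rings that share C4 and C7: a six-membered carbocycle with its one double bond at C5-C8, and a five-membered ring closed through the tether and its ether oxygen. C2 now bears the methylsulfonyl group, one hydrogen, C6 and C7, and C2, C4 and C7 are stereocentres as drawn. The geometries come from B3LYP-D3(BJ)/def2-SVP; the barriers, electronic energies in the gas phase, count from the reactant at its lowest located minimum. The barrier of this step: 16.0 kcal/mol at B3LYP-D3(BJ)/def2-SVP; 20.5 kcal/mol at B3LYP-D3(BJ)/def2-TZVP; the move, +4.5 kcal/mol. Of its class 329 steps are computed alike: for them that move has a median of +2.9 kcal/mol, and eight of ten lie between +1.6 kcal/mol and +4.2 kcal/mol: this step lies over the upper end of that span. In eight of ten or more of these steps the class's median, added to the barrier at B3LYP-D3(BJ)/def2-SVP, gave the barrier at B3LYP-D3(BJ)/def2-TZVP to within 1.3 kcal/mol: on a next step of the class computed alike allow for that much. For this step the sum did not come within the allowance: 18.9 kcal/mol, 1.6 kcal/mol from its barrier at B3LYP-D3(BJ)/def2-TZVP.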